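Which bonds change, and between which labelled atoms, in the step `C#[C:6][C:9](=O)[N:1]=[C:2]=N>>[H]/N=[C:2](\[C:6]#C)[N:1]=[C:9]=O`? The ring of four reacting atoms at the saddle point is made up of C6, C9, N1 and C2. In this step a carbon-carbon bond forms, a carbon-carbon bond breaks, a carbon-nitrogen single bond becomes a double bond and a carbon-nitrogen double bond becomes a single bond; the steps of its class, steps that start from one molecule, taken from two public data sets and computed anew, all share this pattern of bonds between the same elements. Membership goes by the changing bonds and by which of them share an atom, not by what else the molecule bears; the largest member has 10 non-hydrogen atoms. The reactant is an open chain, and the product is an isomer of it. The alkyne of the reactant has a terminal carbon and an inner carbon, C6, and C6 is bonded to the carbonyl carbon C9. C9 carries its oxygen by a double bond and is joined to N1 by a single bond. N1 is the inner nitrogen of a carbodiimide unit: it is double-bonded to C2, and C2 is double-bonded to a terminal nitrogen that bears one hydrogen. In the step, C9-C6 breaks and C2-C6 forms. C9-N1 rises to a double bond, and N1-C2 drops to a single bond. New in the product is an isocyanate group, in which C9 bears N1 and the oxygen by two double bonds. C2 now bears the ethynyl group, N1 and the imine nitrogen. The two barriers are taken from the minimum at the reactant end of the path; one level serves throughout, B3LYP-D3(BJ)/def2-SVP in the gas phase, for geometries and harmonic frequencies too; in this class one molecule passes through the saddle point. Vibrations keep half a quantum each even at absolute zero: the zero-point energy; its change on the way to the saddle point goes into the barrier. This step's barrier is 47.2 kcal/mol in electronic energy and 45.8 kcal/mol with zero-point energy: a correction of -1.4 kcal/mol. Counted over 139 of the class's steps, the correction has a median of -2.6 kcal/mol; the middle four fifths reach from -3.7 kcal/mol to -1.7 kcal/mol; the step told here lies over that range. A margin of 1.1 kcal/mol around the electronic barrier less 2.6 kcal/mol took in at least four in five of these steps: keep it for a further step. Here: 47.2 kcal/mol less 2.6 kcal/mol leaves 44.6 kcal/mol, against 45.8 kcal/mol computed: 1.2 kcal/mol apart, outside the margin.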